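For the step `COC/[CH:4]=[O+:9]/[BH-:7](C)C>>COC[CH2:4][O:9][B:7](C)C`, how large is the barrier in two kinds of calculation, where does this step stand among its class, and what allowance belongs to a next step of that class?

C4 bears one hydrogen and a methoxymethyl group, and a double bond joins it to O9. The methoxymethyl group is a methylene linked to C4 on one side and, through an ether oxygen, to a methyl group on the other. O9 bears the formal positive charge and has a single bond to B7. B7 bears the formal negative charge, and its other three substituents are H7 and two methyl groups. The carbonyl part of the molecule is methoxyacetaldehyde and the boron part is dimethylborane. The step drawn here, read from left to right, is a hydride shift from boron to carbon in the Lewis adduct of a borane and a carbonyl compound.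

H7 is the atom that changes partners. C4 and B7 are both bonded to O9, so H7 passes between two atoms that share a neighbour, inside one molecule, and no atom joins or leaves. One bond forms, H7-C4, and one breaks, B7-H7. C4-O9 drops to a single bond. B7-O9 is drawn as a single bond on both sides of the arrow. The two methyl groups stay on B7 and the methoxymethyl group stays on C4. Both formal charges are gone in the product `COC[CH2:4][O:9][B:7](C)C`, a neutral molecule: C4 is now a methylene bearing the former H7, its old hydrogen and the methoxymethyl group, O9 links C4 and B7 through two single bonds, and B7 has three neighbours, O9 and the two methyl groups.

Geometries from B3LYP-D3(BJ)/def2-SVP; on them electronic energies in the gas phase, barriers from the reactant at its lowest located minimum. 10.6 kcal/mol at M06-2X/def2-TZVP, 10.7 kcal/mol at ωB97M-V/def2-TZVP: this step's barrier moves by +0.1 kcal/mol between the two. Over 120 steps of the class, computed alike, that change has a median of 0.0 kcal/mol; its middle eight tenths run from -0.3 kcal/mol to +0.4 kcal/mol: this step lies inside that span. Between M06-2X/def2-TZVP and ωB97M-V/def2-TZVP the class's median move is small, 0.0 kcal/mol: on a next step of this class computed alike it is the allowance that counts: 0.4 kcal/mol around the barrier at M06-2X/def2-TZVP with the median added, as in eight of ten or more of these steps. On this step itself 10.6 kcal/mol with the median added gives 10.6 kcal/mol, 0.1 kcal/mol from the 10.7 kcal/mol at ωB97M-V/def2-TZVP: within that allowance; with nothing added the two barriers lie 0.1 kcal/mol apart; this step is one of the 120 steps counted.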